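`COC(=O)C[C:9]1([C:7](C)=O)[CH:3]=[CH:1][CH:4]=[CH:5]1>>COC(=O)C[C:9]1=[CH:5][CH:4]=[CH:1][C@@H:3]1[C:7](C)=O`

`C[C:7](=O)[C:9]1(c2cccnc2)[CH:3]=[CH:1][CH:4]=[CH:5]1>>C[C:7](=O)[C@H:3]1[C:9](c2cccnc2)=[CH:5][CH:4]=[CH:1]1`

The pair shown is made of two reactions of a single class: from left to right as drawn, a [1,5]-sigmatropic shift of an acyl group around a cyclopentadiene ring each time.

A single group separates the two structures: C9 bears a (methoxycarbonyl)methyl group in the (methoxycarbonyl)methyl member and a 3-pyridyl group in the 3-pyridyl member. On the left-hand side of each reaction stands a five-membered carbon ring in which C9 is a quaternary centre, carrying the varied group and an acetyl group joined through C7. On the right-hand side stands an isomer in which C9 carries the varied group and a ring double bond, while C3 carries a hydrogen and the acetyl group. In both members, C7-C3 is a new bond on the right-hand side, and C7-C9 is lost. Within the ring, C9-C5 rises to a double bond and C3-C1 drops to a single bond; C1-C4 rises to a double bond and C4-C5 drops to a single bond. The varied group sits on C9 on each side, directly on an atom whose bonds change, and next to C3. Its atom bonded to C9 is a methylene carbon in the (methoxycarbonyl)methyl member and a carbon of the pyridine ring in the 3-pyridyl member.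

The structures of reactants and products were optimised once, at B3LYP-D3(BJ)/def2-SVP, and both levels use them; a reaction energy is, for both members, the difference between the reactant and the product, each at its lowest located minimum, left-hand side subtracted from right-hand side; the four reaction energies are electronic energies, computed for the gas phase; which member has the lower, that is the more negative, reaction energy is said only for differences above 1.0 kcal/mol.

At B3LYP/def2-SVP the reaction energy of the (methoxycarbonyl)methyl member is -1.6 kcal/mol and that of the 3-pyridyl member -10.5 kcal/mol; the difference comes to 8.9 kcal/mol, and the lower value belongs to the 3-pyridyl member.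

Taken at B3LYP-D3(BJ)/def2-SVP, the reaction energy is -1.3 kcal/mol in the (methoxycarbonyl)methyl member's case and -9.8 kcal/mol in the 3-pyridyl member's: the 3-pyridyl member is lower in reaction energy by 8.5 kcal/mol.

Subtracting the (methoxycarbonyl)methyl member's reaction energy from the 3-pyridyl member's gives the energy of a formal exchange: the 3-pyridyl member's reaction forwards, the (methoxycarbonyl)methyl member's backwards.

From B3LYP/def2-SVP to B3LYP-D3(BJ)/def2-SVP, +0.3 kcal/mol is the shift of the (methoxycarbonyl)methyl member's reaction energy and +0.7 kcal/mol that of the 3-pyridyl member's; with its sign, the difference is -8.9 kcal/mol before and -8.5 kcal/mol after the change, 0.4 kcal/mol apart.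

Within the class (155 counted pairs from 129 reactions), the median sizes are 0.9 kcal/mol for the shift of a reaction energy and 0.3 kcal/mol for the change of a difference; in eight pairs out of ten the change stays at 0.8 kcal/mol or less; ranking is possible at B3LYP/def2-SVP for 77 pairs: at B3LYP-D3(BJ)/def2-SVP the ranking comes out the same in 66, opposite in none, too close to call in 11; this pair was itself counted.

In the case of one more pair from this class, no correction is applied: the difference at B3LYP/def2-SVP is taken over at B3LYP-D3(BJ)/def2-SVP, and eight times out of ten that misses by 0.8 kcal/mol or less; of the 77 ranked pairs the ranking survives in 66; the 0.3 kcal/mol of a difference compares with 0.9 kcal/mol for a reaction energy on its own: at least double; whether either level is right in itself, these counts do not say.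

The rule, applied to this pair, misses by 0.4 kcal/mol, within the 0.8 kcal/mol allowed; and the 3-pyridyl member keeps the lower reaction energy from B3LYP/def2-SVP to B3LYP-D3(BJ)/def2-SVP.

How often such an estimate holds was counted on some computed cases of the class; for further cases it may hold less often.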